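`N#C[c:5]1[cH:2][cH:7]o[cH:6]1.O=C[CH:9]=[CH2:4]`

Bonds to begin with. C7-C4 forms and C6-C9 forms. These are the two new bonds, and nothing breaks outright. I write the partners down: the furan `N#C[c:5]1[cH:2][cH:7]o[cH:6]1` and the enal `O=C[CH:9]=[CH2:4]`. C7 and C6 are the two ring carbons next to the furan oxygen. The cyano group stands on C5, next to C6. The aldehyde group stands on C9, and C4 is the methylene end.

Now the rest of the bookkeeping. C7-C2 drops to a single bond. C5-C6 drops to a single bond. C4-C9 drops to a single bond. C2-C5 rises to a double bond. The product is `N#C[C:5]1=[CH:2][C@H:7]2O[C@@H:6]1[C@H:9](C=O)[CH2:4]2`, a bicycle with the oxygen as its bridge. At the saddle point the reacting atoms form a ring of six atoms; its shape is exo, with the enal s-cis.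

How high is the climb, and what does the product return? I need a convention for the energies: the level is B3LYP-D3(BJ)/def2-SVP in the gas phase and the energies are given in electronic energy, unless something else is named; a barrier is counted from the separated molecules. On its own optimised structures the calculation gives a barrier of 16.4 kcal/mol in electronic energy above the separated molecules at B3LYP-D3(BJ)/def2-SVP in the gas phase. For the whole step I note a reaction energy of -8.7 kcal/mol in electronic energy between the separate, relaxed molecules of the two sides at B3LYP-D3(BJ)/def2-SVP in the gas phase.

How far does the number differ at the other levels, taken as single points on these structures? I keep the name of the method and change the basis set. That yields a barrier of 20.0 kcal/mol in electronic energy above the separated molecules at B3LYP-D3(BJ)/def2-TZVP//B3LYP-D3(BJ)/def2-SVP in the gas phase. As for the shift, set against B3LYP-D3(BJ)/def2-SVP, B3LYP-D3(BJ)/def2-TZVP//B3LYP-D3(BJ)/def2-SVP raises the barrier, counted from the separated molecules, by 3.6 kcal/mol, both in electronic energy in the gas phase. The step itself has a reaction energy of -3.9 kcal/mol in electronic energy between the separate, relaxed molecules of the two sides at B3LYP-D3(BJ)/def2-TZVP//B3LYP-D3(BJ)/def2-SVP in the gas phase.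

Next family of levels, one basis set after another. I find a barrier of 16.7 kcal/mol in electronic energy above the separated molecules at M06-2X/6-31G(d)//B3LYP-D3(BJ)/def2-SVP in the gas phase. Set against B3LYP-D3(BJ)/def2-SVP, M06-2X/6-31G(d)//B3LYP-D3(BJ)/def2-SVP moves the barrier, counted from the separated molecules, by 0.2 kcal/mol, which counts as about the same, both in electronic energy in the gas phase. Next comes a barrier of 18.1 kcal/mol in electronic energy above the separated molecules at M06-2X/6-311+G(d,p)//B3LYP-D3(BJ)/def2-SVP in the gas phase. Set against B3LYP-D3(BJ)/def2-SVP, M06-2X/6-311+G(d,p)//B3LYP-D3(BJ)/def2-SVP raises the barrier, counted from the separated molecules, by 1.7 kcal/mol, both in electronic energy in the gas phase. One level is left, with a barrier of 20.1 kcal/mol in electronic energy above the separated molecules at M06-2X/def2-TZVP//B3LYP-D3(BJ)/def2-SVP in the gas phase. Set against B3LYP-D3(BJ)/def2-SVP, M06-2X/def2-TZVP//B3LYP-D3(BJ)/def2-SVP raises the barrier, counted from the separated molecules, by 3.7 kcal/mol, both in electronic energy in the gas phase. Outside that comparison, ωB97M-V/def2-TZVP, which benchmarks usually find more accurate, gives this step a reaction energy of -12.7 kcal/mol on the same geometries.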